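The bonds to be made and broken between the labelled atoms are read off `O=[C:1]1NC[C@@H:9]2[N:2]1[CH2:3]2>>O=[C:1]1NC[C@H:9]1[N:2]=[CH2:3]`: C1-C9 forms, C9-C3 breaks, C1-N2 breaks, and C3-N2 rises to a double bond. What changes in this step is this: a carbon-carbon bond forms, a carbon-carbon bond breaks, a carbon-nitrogen bond breaks and a carbon-nitrogen single bond becomes a double bond; the class of this step holds steps that start from one molecule, taken from two public data sets and computed anew, that share one pattern of such changes with it. In the steps of one class the same bonds change and the same ones share an atom; the members have at most 10 non-hydrogen atoms. The reactant is a bicyclic urea in which a five-membered cyclic urea and a three-membered aziridine ring share the edge between C9 and N2. C1 is the carbonyl carbon of the urea, bonded to the carbonyl oxygen, to N2 and to the second urea nitrogen, which carries one hydrogen and leads through a ring methylene group to C9. N2 carries no hydrogen and stands at the ring fusion, bonded to the three carbons C1, C3 and C9. C3 is the methylene carbon of the aziridine, with two hydrogens. C9 is a stereocentre carrying one hydrogen, and its fourth bond goes to the ring methylene group. At the saddle point the reacting atoms form a ring of four atoms. The product is a four-membered lactam closed by the new C1-C9 bond: C1 now bears the carbonyl oxygen, the lactam nitrogen and C9, and C9 bears the imine nitrogen N2, with C3 as the terminal methylene of the imine. Both barriers are electronic energies in the gas phase, counted from the minimum at the reactant end of the path, on geometries from B3LYP-D3(BJ)/def2-SVP. -1.1 kcal/mol: by so much this step's barrier moves from B3LYP-D3(BJ)/def2-SVP, 94.0 kcal/mol, to ωB97M-V/def2-TZVP, 92.9 kcal/mol. Among the 162 steps of its class computed alike the median move is +2.0 kcal/mol; between -2.4 kcal/mol and +4.5 kcal/mol lie eight of ten: this step lies inside that span. A median move of +2.0 kcal/mol is less than the scatter around it: the allowance counts for more than the median; for a next step computed alike expect the barrier at ωB97M-V/def2-TZVP within 4.4 kcal/mol of its barrier at B3LYP-D3(BJ)/def2-SVP plus the class's median: of the steps counted, eight of ten or more bear that out. If nothing is added, this step's barrier at B3LYP-D3(BJ)/def2-SVP is 1.1 kcal/mol off the one at ωB97M-V/def2-TZVP; the class's median added gives a sum of 96.0 kcal/mol, 3.1 kcal/mol away: within the allowance; on this step the median added makes the miss larger, not smaller. This step is one of the 162 steps counted.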